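In `C[c:7]1[n:9][cH:8][n:3]([CH3:5])[cH:6]1` a five-membered ring holds two nitrogen atoms, N3 and N9, with C8 between them. N3 bears the methyl carbon C5 and is joined on its other side to C6, a ring carbon that carries one hydrogen. The neighbour of C6 is C7, which bears a second methyl group and closes the ring to N9. In the product `C[C:7]1=[N:9][CH:8]=[N:3][C@@H:6]1[CH3:5]` the same five atoms make up the ring, but C5 now stands on C6, which has become a stereocentre with four single bonds. Read from the two drawings, the step is a shift of a methyl group from a nitrogen to the adjacent carbon: C5-N3 breaks and C5-C6 forms. The ring bonds are redrawn along with it, so that the product has double bonds at N3-C8 and at N9-C7 and a single bond at C7-C6.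

The saddle point and the minima on both sides of it were optimised at B3LYP-D3(BJ)/def2-SVP, and every other level treated below is a single point on those structures. How high is the barrier to this shift at the level of the geometries, and what does each of the other levels give for it? As to conventions, energies are given in electronic energy at B3LYP-D3(BJ)/def2-SVP in the gas phase, unless something else is named, and a barrier is counted from the minimum at the reactant end of the path.

For the methyl shift from N3 to C6, keeping the structures of the saddle point and of the minima on both sides as B3LYP-D3(BJ)/def2-SVP gave them, the barrier in electronic energy above the minimum at the reactant end of the path in the gas phase is 69.3 kcal/mol at B3LYP-D3(BJ)/def2-SVP, 69.8 kcal/mol at B3LYP/def2-SVP, 66.6 kcal/mol at M06-2X/def2-TZVP and 65.9 kcal/mol at ωB97M-V/def2-TZVP.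

The reaction energies are taken in the same order of levels. From `Cc1cn(C)cn1` to `CC1=NC=N[C@@H]1C` the calculation finds a reaction energy of 12.6 kcal/mol in electronic energy between the minima at the two ends of the path at B3LYP-D3(BJ)/def2-SVP in the gas phase. Leaving out the dispersion term yields a reaction energy of 13.3 kcal/mol in electronic energy between the minima at the two ends of the path at B3LYP/def2-SVP//B3LYP-D3(BJ)/def2-SVP in the gas phase. Next comes a reaction energy of 11.2 kcal/mol in electronic energy between the minima at the two ends of the path at M06-2X/def2-TZVP//B3LYP-D3(BJ)/def2-SVP in the gas phase. The remaining level returns a reaction energy of 8.4 kcal/mol in electronic energy between the minima at the two ends of the path at ωB97M-V/def2-TZVP//B3LYP-D3(BJ)/def2-SVP in the gas phase.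

What remains is how each barrier stands against that of the geometries' own level. On the dispersion term, at B3LYP-D3(BJ)/def2-SVP, in electronic energy, the D3(BJ) dispersion term moves the barrier, counted from the minimum at the reactant end of the path, by 0.5 kcal/mol, which counts as about the same. For the next level, going from B3LYP-D3(BJ)/def2-SVP to M06-2X/def2-TZVP//B3LYP-D3(BJ)/def2-SVP, in electronic energy in the gas phase, lowers the barrier, counted from the minimum at the reactant end of the path, by 2.7 kcal/mol. Finally, going from B3LYP-D3(BJ)/def2-SVP to ωB97M-V/def2-TZVP//B3LYP-D3(BJ)/def2-SVP, in electronic energy in the gas phase, lowers the barrier, counted from the minimum at the reactant end of the path, by 3.4 kcal/mol.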